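Could you walk me through this reaction, atom by atom, from one end of the path to the other?

Gladly, and we begin at the reactant end of the path, with every bond as drawn on the left of this reaction: `COc1ccc(/[CH:6]=[CH:8]/[C:4](C)=[N+:1]=[N-:2])cc1>>COc1ccc([C@H:6]2[CH:8]=[C:4](C)[N:1]=[N:2]2)cc1`. As drawn, from left to right, this step is a 1,5-electrocyclisation of a vinyldiazo compound to a 3H-pyrazole.

Take the left side one atom at a time. C6 carries a hydrogen and the methoxyphenyl ring, and a double bond joins it to C8. C8 carries a hydrogen and is joined by a single bond to C4. C4 bears a methyl group and a double bond to N1, and N1 has a double bond to N2. The formal charges stand on the two nitrogens: plus on N1, minus on N2.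

Now read the right side with the same labels. It holds a ring of five atoms and carries no formal charges. C6-N2 is the new bond, and it closes that ring. C6-C8 drops to a single bond, C8-C4 rises to a double bond, and C4-N1 drops to a single bond. N1-N2 is drawn as a double bond on both sides. The methyl group stays on C4 and the methoxyphenyl ring stays on C6.

The drawing takes us this far, and the calculation takes us along the path. Two conventions hold from here on. Energies are given in electronic energy at B3LYP-D3(BJ)/def2-SVP in the gas phase and a barrier is counted from the minimum at the reactant end of the path, unless something else is named. Bond orders are Wiberg bond orders in the IAO basis.

Look at C6 and N2, the two atoms of the new bond. The point at 1% of the stretch of the path in which the bonds change has an electronic energy at B3LYP-D3(BJ)/def2-SVP in the gas phase of 15.5 kcal/mol above the minimum at the reactant end of the path, with 2.66 Å for C6-N2 (bond order 0.12).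

Where does the transition state lie? The transition state comes at 37% of the stretch of the path in which the bonds change.

How high is the climb to it? The calculation gives a barrier of 21.8 kcal/mol at B3LYP-D3(BJ)/def2-SVP in the gas phase, in electronic energy, above the minimum at the reactant end of the path. Right beside it stands a barrier of 22.2 kcal/mol at ωB97M-V/def2-TZVP//B3LYP-D3(BJ)/def2-SVP in the gas phase, in electronic energy, above the minimum at the reactant end of the path.

How far has the bond change come at the transition state? Judged by how far the bond change has come at the transition state, 34% (under 40% early, over 60% late), the transition state is early; the per cent of the stretch says where it lies on the way, which is another measure. The path runs in one stage.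

At which point of the stretch is C6-N2 half changed? C6-N2 is half changed at 50% of the stretch of the path in which the bonds change.

Now return to C6 and N2 once more. The point at 75% of the stretch of the path in which the bonds change has an electronic energy at B3LYP-D3(BJ)/def2-SVP in the gas phase of 14.1 kcal/mol above the minimum at the reactant end of the path, with 1.83 Å for C6-N2 (bond order 0.76). At 75% of that stretch the path is not yet at its end: the energy there lies 17.3 kcal/mol above the minimum at the product end of the path. The step as drawn comes out with a reaction energy of -3.2 kcal/mol at B3LYP-D3(BJ)/def2-SVP in the gas phase, in electronic energy, between the minima at the two ends of the path. With the geometries unchanged, a better level, ωB97M-V/def2-TZVP, gives this step a reaction energy of -13.7 kcal/mol.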